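Take the two selenium compounds as drawn, `C[Se@@:6](=[O:8])[CH2:4][CH2:9]C(=O)c1ccccc1` and `C[Se@@](=O)C1CCC1`. Each has Se6 bound to a methyl group, to the oxygen O8 and, through C4, to the group that varies. In the 3-oxo-3-phenylpropyl member, C4 is a methylene end, and its neighbour C9 carries the carbonyl group with the phenyl ring on it. The cyclobutyl member has a ring of four carbons on selenium. There C4 and C9 are both ring atoms.

What must happen to each molecule? You can read it off the reaction, `C[Se@@:6](=[O:8])[CH2:4][CH2:9]C(=O)c1ccccc1>>C[Se:6][OH:8].O=C(c1ccccc1)[CH:9]=[CH2:4]`. H9-O8 forms, H9-C9 breaks, C4-Se6 breaks, Se6-O8 drops to a single bond, and C9-C4 rises to a double bond. The same changes stand in `C[Se@@:6](=[O:8])[C@H:4]1CC[CH2:9]1>>C[Se:6][OH:8].C1C[CH:9]=[CH:4]1`.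

The one change is the group on Se6, an atom that loses a bond, and that group contains the reacting atoms C4 and C9 themselves. H9 sits on that group too. That leaves you with open questions. How high is the barrier for each member? How far has C4-Se6 come at each transition state, and what about the two bonds to H9? What charge sits on the reacting atoms?

Energies enter here: energies are given in electronic energy at ωB97M-V/def2-TZVP//B3LYP-D3(BJ)/def2-SVP in the gas phase, unless something else is named, and a barrier is counted from the minimum at the reactant end of the path. In the calculation, from the cyclobutyl member to the 3-oxo-3-phenylpropyl member the barrier in electronic energy above the minimum at the reactant end of the path at ωB97M-V/def2-TZVP//B3LYP-D3(BJ)/def2-SVP in the gas phase goes down by 13.2 kcal/mol, from 29.0 kcal/mol to 15.8 kcal/mol.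

Now step to each transition state. By bond order is meant the Wiberg bond order in the IAO basis, by charge the IAO charge, at B3LYP-D3(BJ)/def2-SVP. Start with C4-Se6, the bond at the changed group. How far has it come? The share of its change in bond order that C4-Se6 has made at the transition state of the 3-oxo-3-phenylpropyl member, 20%, is smaller than that at the transition state of the cyclobutyl member, 49%. Within the 3-oxo-3-phenylpropyl member, H9-O8 is further along than C4-Se6 at the transition state of the 3-oxo-3-phenylpropyl member, and H9-C9 is further along than C4-Se6 at the transition state of the 3-oxo-3-phenylpropyl member.

Next comes the hydrogen, passing from C9 to O8. How do its two bonds compare inside each member? At the transition state of the 3-oxo-3-phenylpropyl member, H9-C9 and H9-O8 are about equally far along, and at the transition state of the cyclobutyl member, H9-C9 and H9-O8 are about equally far along. Across the pair, the two members are about the same in the share of its change in bond order that H9-O8 has made, the share of its change in bond order that H9-C9 has made, the charge on H9 and the charge on O8, all at the transition state. How does each saddle point sit along its path? The transition state is central in both members.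

Where does each step end? The reaction energy in electronic energy between the minima at the two ends of the path at ωB97M-V/def2-TZVP//B3LYP-D3(BJ)/def2-SVP in the gas phase for the cyclobutyl member, 2.3 kcal/mol, is higher than that for the 3-oxo-3-phenylpropyl member, 0.0 kcal/mol.

Now the charges on the reacting atoms, starting at selenium. The charge on Se6 at the transition state of the 3-oxo-3-phenylpropyl member, 0.87 e, is more positive than that at the transition state of the cyclobutyl member, 0.69 e. At the carbon that holds H9, the charge on C9 at the transition state of the 3-oxo-3-phenylpropyl member, -0.36 e, is more negative than that at the transition state of the cyclobutyl member, -0.29 e. And on the carbon that parts from selenium? The charge on C4 at the transition state of the cyclobutyl member, -0.13 e, is more positive than that at the transition state of the 3-oxo-3-phenylpropyl member, -0.30 e. Does the charge on C4 go along with the barrier in this pair? In this pair the lower barrier in electronic energy above the minimum at the reactant end of the path at ωB97M-V/def2-TZVP//B3LYP-D3(BJ)/def2-SVP in the gas phase goes with the more negative charge on C4 at the transition state.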